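`COC(=O)c1ccc([C:5]#[N+:7][CH-:4][C:3](C)=[CH2:8])cc1`

Both reactions share one chain: C5 triple-bonded to a positive nitrogen, N7, then C4 with the negative charge as drawn, then C3 with its methyl group, and finally the methylene end, C8. Written out for the 4-(methoxycarbonyl)phenyl member, the step is `COC(=O)c1ccc([C:5]#[N+:7][CH-:4][C:3](C)=[CH2:8])cc1>>COC(=O)c1ccc([C:5]2=[N:7][CH:4]=[C:3](C)[CH2:8]2)cc1`; for the acetoxymethyl member it is `CC(=O)OC[C:5]#[N+:7][CH-:4][C:3](C)=[CH2:8]>>CC(=O)OC[C:5]1=[N:7][CH:4]=[C:3](C)[CH2:8]1`.

Read the drawings from left to right and the job is plain. One new bond forms, C5-C8, joining the two ends of the chain. In the same step C5-N7 drops from a triple to a double bond, C4-C3 rises to a double bond and C3-C8 drops to a single bond. Each product is a five-membered ring holding one nitrogen.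

The one thing changed is the group on C5. In one member a benzene ring carrying an ester group is attached there. In the other member C5 carries a methylene carbon, and that carbon holds the acetate oxygen. The change therefore sits directly on an atom that gains a bond, at one end of the only new bond in the step.

A chemist swapping that group has a short list of questions. How high is the barrier in each member? How long is the new bond at each transition state? What charge sits on the two carbons being joined? Where does each step end?

Start with the barrier. For all the energies here, read every energy as electronic energy at ωB97M-V/def2-TZVP on geometries from B3LYP-D3(BJ)/def2-SVP in the gas phase unless the sentence names something else, and every barrier as measured from the reactant at its lowest located minimum. Swapping the group gives this result: from the 4-(methoxycarbonyl)phenyl member to the acetoxymethyl member the barrier in electronic energy above the reactant at its lowest located minimum at ωB97M-V/def2-TZVP//B3LYP-D3(BJ)/def2-SVP in the gas phase goes up by 1.8 kcal/mol, from 10.4 kcal/mol to 12.2 kcal/mol.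

Now to the transition states, and for the charges, charges are IAO charges and bond orders are Wiberg bond orders in the IAO basis, at B3LYP-D3(BJ)/def2-SVP. The bond to look at is C5-C8, the new bond, with the swapped group on one of its two carbons. C5-C8 at the transition state of the 4-(methoxycarbonyl)phenyl member, 2.45 Å, and that bond at the transition state of the acetoxymethyl member, 2.45 Å, are about the same. As for position along the path, the transition state is early in both members.

Next come the two carbons being joined. The calculation shows C5 with a charge of 0.03 e at the transition state of the 4-(methoxycarbonyl)phenyl member and C8 with a charge of -0.34 e. The optimised structure of the other member has C5 with a charge of 0.01 e at the transition state of the acetoxymethyl member and C8 with a charge of -0.32 e.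

Beyond the transition state the ring closes, and each path ends at its product. The reaction energy in electronic energy between the reactant and the product, each at its lowest located minimum at ωB97M-V/def2-TZVP//B3LYP-D3(BJ)/def2-SVP in the gas phase for the 4-(methoxycarbonyl)phenyl member, -51.0 kcal/mol, is lower than that for the acetoxymethyl member, -46.6 kcal/mol.

One more comparison of the two barriers remains. The barrier in electronic energy above the reactant at its lowest located minimum at B3LYP-D3(BJ)/def2-SVP in the gas phase for the 4-(methoxycarbonyl)phenyl member, 12.6 kcal/mol, and that for the acetoxymethyl member, 13.6 kcal/mol, are about the same.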